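`c1cncc([C:1]([O:7][CH2:4][C:9]#[CH:5])=[CH2:8])c1`

C1 carries a pyridine ring, the terminal methylene C8 and the oxygen O7. O7 also bears the methylene C4, and C4 is attached to C9, the inner carbon of a terminal alkyne whose end is C5. The step as drawn is `c1cncc([C:1]([O:7][CH2:4][C:9]#[CH:5])=[CH2:8])c1>>c1cncc([C:1](=[O:7])[CH2:8][CH:5]=[C:9]=[CH2:4])c1`. The step drawn here, read from left to right, is a propargyl Claisen-type [3,3]-sigmatropic rearrangement to an allene.

C8-C5 forms and O7-C4 breaks. C1-O7 rises to a double bond, C8-C1 drops to a single bond, C5-C9 drops from a triple to a double bond, and C4-C9 gains double-bond character. O7, C1, C8, C5, C9 and C4 are the reacting atoms, and at the transition state they form a ring of six atoms.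

The forecaster reasoned that no intermediate would separate the breaking of O7-C4 from the making of C8-C5, so that the path should run in one stage. From the structures one would expect the pyridine ring on C1 to conjugate with the forming carbonyl and lower the barrier somewhat. The linear alkyne should have to bend toward an allene, which would raise the barrier. The forecaster judged that these two effects would fix the height of the barrier. The weak, polarized O7-C4 bond was thought to stretch early, and C8-C5 was expected to form only once the ring had loosened. The forecaster concluded that O7-C4 would change before C8-C5. The forecaster argued that strong exothermicity and heavy reorganization at both ends would place the transition state central.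

Two conventions apply from here on. First, unless something else is named, an energy here is an electronic energy at B3LYP-D3(BJ)/def2-SVP in the gas phase, and a barrier is counted from the minimum at the reactant end of the path. Second, by bond order is meant the Wiberg bond order in the IAO basis.

Where does the transition state lie? The transition state comes at 39% of the stretch of the path in which the bonds change. Attention goes to the atoms C8 and C5, and to O7 and C4: at 39% of the stretch of the path in which the bonds change the electronic energy at B3LYP-D3(BJ)/def2-SVP in the gas phase is 22.1 kcal/mol above the minimum at the reactant end of the path, with C8-C5 at 2.06 Å (bond order 0.41), O7-C4 at 1.64 Å (0.66).

The height of the climb comes out as a barrier in electronic energy above the minimum at the reactant end of the path at ωB97M-V/def2-TZVP//B3LYP-D3(BJ)/def2-SVP in the gas phase that comes to 27.2 kcal/mol. The path itself has a barrier in electronic energy above the minimum at the reactant end of the path at B3LYP-D3(BJ)/def2-SVP in the gas phase that comes to 22.1 kcal/mol. The blind forecast of 30.0 kcal/mol for the barrier in electronic energy above the minimum at the reactant end of the path at B3LYP-D3(BJ)/def2-SVP in the gas phase was 7.9 kcal/mol too high. As to the position of the saddle point, the blind forecast that the transition state would be central does not hold: judged by how far the bond changes have come at the transition state, 35% on average (under 40% early, over 60% late), the transition state is early; the per cent of the stretch says where it lies on the way, which is another measure. The blind forecast that the path would run in one stage holds: the path runs in one stage. Regarding the sequence of the two bonds, the forecast that O7-C4 would change before C8-C5 along the path has the numbers leaning against it: the bond orders at the transition state put C8-C5 ahead, though not by enough on every measure for a firm call.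

The bond O7-C4 is the one to read next: at 97% of the stretch of the path in which the bonds change the electronic energy at B3LYP-D3(BJ)/def2-SVP in the gas phase is 10.9 kcal/mol below the minimum at the reactant end of the path, with C8-C5 at 1.56 Å (bond order 0.94), O7-C4 at 2.34 Å (0.05). At 97% of that stretch the path is not yet at its end: the energy there lies 18.6 kcal/mol above the minimum at the product end of the path. The step has a reaction energy of -29.5 kcal/mol in electronic energy between the minima at the two ends of the path at B3LYP-D3(BJ)/def2-SVP in the gas phase.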